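The bonds that have to be made or broken carry their atom labels in the reaction as drawn: `C[CH:2]=[N+:4]=[N-:5].CN(C)[C:9]#[N:6]>>CN(C)[C:9]1=[N:6][N:5]=[N:4][C@H:2]1C`. As drawn, from left to right, this step is a 1,3-dipolar cycloaddition of a diazo compound to a nitrile. The diazo compound is diazoethane, `C[CH:2]=[N+:4]=[N-:5]`, a chain of C2, N4 and N5 in which C2 is double-bonded to N4 and N4 is double-bonded to N5, with the formal positive charge on N4 and the formal negative charge on N5. C2 stands at one end of that chain and carries a methyl group and one hydrogen. The nitrile is dimethylcyanamide, `CN(C)[C:9]#[N:6]`, in which C9 is triple-bonded to N6 and carries a dimethylamino group. N6 is the end of this molecule and bears no other substituent. Two bonds form: C2-C9 joins the diazo carbon to the nitrile carbon, and N5-N6 joins the terminal nitrogen of the diazo compound to the nitrile nitrogen. The diazo compound brings three atoms to this union and the nitrile brings two. At the saddle point the reacting atoms form a ring of five atoms. No bond breaks. C2-N4 drops to a single bond, and C9-N6, triple as drawn, drops to a double bond. N4-N5 is drawn as a double bond on both sides of the arrow. The product, `C[C@@H:2]1[N:4]=[N:5][N:6]=[C:9]1N(C)C`, is a neutral five-membered ring of C2, N4, N5, N6 and C9, with no formal charges left on N4 and N5; C2 is now a saturated ring carbon and a stereocentre as drawn, still bearing its methyl group and hydrogen, and C9 is a ring carbon bearing the dimethylamino group. Counted from the separated molecules: electronic energies, gas phase, geometries from B3LYP-D3(BJ)/def2-SVP throughout. Between B3LYP-D3(BJ)/def2-SVP and ωB97M-V/def2-TZVP this step's barrier moves by +3.1 kcal/mol: from 18.3 kcal/mol to 21.4 kcal/mol. Over 44 steps of the class, computed alike, that change has a median of +3.5 kcal/mol; its middle eight tenths run from +2.9 kcal/mol to +6.3 kcal/mol: this step lies inside that span. What to allow for on a next step of this class computed alike: 2.8 kcal/mol around the barrier at B3LYP-D3(BJ)/def2-SVP with the class's median added, as in eight of ten or more of these steps. This step's own sum, 21.8 kcal/mol, misses its barrier at ωB97M-V/def2-TZVP by 0.4 kcal/mol: within the allowance; without the median added the miss is 3.1 kcal/mol; this step is itself among the 44 steps counted.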